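`N#Cc1cccc([N+:6](=[CH2:7])[CH-:3]/[CH:5]=[CH:4]\[CH3:10])c1`

What does this step do to the molecule, bond by bond, and what does it come to between its two sides?

Read the groups at the reacting atoms off the drawing: C10 is the carbon of a methyl group standing on C4, and C7 is a methylene carbon double-bonded to N6, the atom with the formal plus charge, in `N#Cc1cccc([N+:6](=[CH2:7])[CH-:3]/[CH:5]=[CH:4]\[CH3:10])c1>>N#Cc1cccc([N:6]([CH3:7])/[CH:3]=[CH:5]\[CH:4]=[CH2:10])c1`.

As drawn, from left to right, this step is a [1,6] shift of hydrogen from a methyl group, cis to the dipole on the far carbon of the vinyl group, to the methylene end of a vinyl azomethine ylide, giving an N-methyl-1-aminodiene.

The left-hand molecule carries two formal charges, plus on N6 and minus on C3, and is neutral overall. Its N6 also bears a benzene ring, with a cyano group meta to the nitrogen. H10 is one of the three hydrogens on C10. The right-hand molecule is an uncharged tertiary amine with a diene chain running through C3, C5, C4 and C10.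

One new bond stands on the product side, H10-C7, and H10-C10 is gone. C7 now holds three hydrogens as a methyl group on N6, and C10 holds two as the methylene end of the diene. N6-C7 drops to a single bond. C10-C4 rises to a double bond, and so does C5-C3. C4-C5 drops to a single bond.

The level is B3LYP-D3(BJ)/def2-SVP in the gas phase, for geometries and harmonic frequencies too; both reaction energies are taken between the reactant and the product, each at its lowest located minimum, the reactant side's energy being taken off the product side's; throughout this class one molecule becomes another; 298.15 K, every species an ideal gas at 1 atm; the entropy term means minus the temperature times the entropy of the product side less that of the reactant side, so lost entropy shows as a plus. The electronic reaction energy of this step, -26.9 kcal/mol, becomes -25.1 kcal/mol in free energy: the correction amounts to +1.8 kcal/mol. +0.7 kcal/mol is the entropy term by itself: with the count of molecules unchanged, translation carries over and rotation nearly so; the remaining +1.1 kcal/mol of the correction comes from zero-point energy and thermal enthalpy. Over 17,607 computed steps of every class in which one molecule becomes another (up to 26 non-hydrogen atoms), the corrections centre on a median of +0.1 kcal/mol, with four in five between -1.6 kcal/mol and +3.1 kcal/mol; for a step whose class is not counted, that gives the rule by the count of molecules: the electronic reaction energy as it stands, margin 3.0 kcal/mol. In this class by itself 127 steps are counted: a median correction of +1.4 kcal/mol, with four in five from +0.3 kcal/mol to +2.5 kcal/mol; the step told here stands inside that range. The class's own rule puts the reaction energy in free energy of a further step of the class at its electronic reaction energy plus 1.4 kcal/mol, margin 1.1 kcal/mol, and at least four in five of the counted corrections lie that near the median; the two margins come from how far the corrections scatter; the error of the level itself is in neither; this class's margin exceeds half of its median correction (1.1 kcal/mol against 1.4 kcal/mol): four in five counted steps are corrected the same way, by anything from +0.3 kcal/mol to +2.5 kcal/mol, so the class's rule gives the sign rather than the amount. Here the rule by the count of molecules leaves -26.9 kcal/mol as it stands, and the calculation gives -25.1 kcal/mol: a gap of 1.8 kcal/mol, inside that rule's margin of 3.0 kcal/mol. The class's rule yields -26.9 kcal/mol plus 1.4 kcal/mol, that is -25.5 kcal/mol, and leaves 0.4 kcal/mol to the computed -25.1 kcal/mol: inside the class's margin of 1.1 kcal/mol; here the class's rule comes nearer.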